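Start with the groups on the reacting atoms. In `CNN(N)[CH2:2][CH:1](N)[OH:7]`, C1 bears a hydroxyl group (O7 with H7), an amino group and one hydrogen. Its neighbour C2 is a methylene carbon, bonded to C1 on one side and on the other to a nitrogen that itself carries an amino group and a methylamino group, which makes a chain of three nitrogens. No atom bears a formal charge, and the molecule has no ring. The step as drawn: `CNN(N)[CH2:2][CH:1](N)[OH:7]>>N[CH:1]=[O:7].CNN(N)[CH3:2]`. The bonds that change in this step: a carbon-hydrogen bond forms, a carbon-carbon bond breaks, a hydrogen-oxygen bond breaks and a carbon-oxygen single bond becomes a double bond; the members of its class, steps that start from one molecule, drawn from two public data sets and recomputed here, share this pattern. For the class it counts which bonds change and which of them share an atom, nothing else in the molecule; no member has more than 10 non-hydrogen atoms. One molecule gives two here. C1-C2 is the only carbon-carbon bond in the reactant, and it breaks. H7, the hydroxyl hydrogen, changes partner: O7-H7 breaks and C2-H7 forms, with C2 two bonds from O7 through C1 in the reactant. C1-O7 rises to a double bond in the same step. At the saddle point, C1, C2, O7 and H7 form a ring of four atoms, and each side of that ring is one of the bonds that change. New in `N[CH:1]=[O:7]`, which is formamide, is the carbonyl group: C1 now bears O7 as a carbonyl oxygen beside its amino group and hydrogen. New in `CNN([CH3:2])N` is a methyl group on the central nitrogen: C2 now bears three hydrogens, the former H7 among them. Measured from the minimum at the reactant end of the path, the two barriers share one level, B3LYP-D3(BJ)/def2-SVP, which also gave geometries and harmonic frequencies; the gas counts as ideal, 1 atm, 298.15 K; in this class one molecule passes through the saddle point. Three terms lead from the electronic barrier to the free energy of activation: zero-point energy, thermal enthalpy, and minus the temperature times the entropy, each as a change. This step's barrier: 66.2 kcal/mol in electronic energy, 60.9 kcal/mol in free energy; the correction is -5.3 kcal/mol. -0.8 kcal/mol is the entropy term by itself: translation and nearly all rotation of the single molecule carry through to the saddle point unchanged. Four in five of 191 counted steps of the class show a correction from -6.4 kcal/mol to -3.9 kcal/mol, median -5.2 kcal/mol; this step's correction lies inside that range. The rule to carry over: electronic barrier less 5.2 kcal/mol gives the barrier in free energy, within 1.3 kcal/mol for at least four in five counted steps. What the median correction gives here, 61.0 kcal/mol, misses the computed 60.9 kcal/mol by 0.1 kcal/mol: inside the margin.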